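How high is the barrier of this step, and how much does that number differ from one level of theory to another?

Look for the bonds to be made in `CC(=O)[C:6](C)=[N+:5]=[N-:9].c1coc([C:4]#[CH:7])c1>>CC(=O)[C@@:6]1(C)[N:5]=[N:9][C:4](c2ccco2)=[CH:7]1`: C6-C7 and N9-C4. As drawn, from left to right, this step is a 1,3-dipolar cycloaddition of a diazo compound to an alkyne.

Read the partners atom by atom. C6 carries a methyl group and an acetyl group and is bonded to N5, and N9 is the end of the diazo unit. C4 carries the furan ring, and C7 is the alkyne carbon with the hydrogen. On the way to the drawn product, C6-N5 drops to a single bond, and C7-C4, drawn triple on the left, is drawn double on the right. The product carries a five-membered ring of C6, N5, N9, C4 and C7.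

The saddle point and the minima on both sides were optimised at B3LYP-D3(BJ)/def2-SVP, and every other level is a single point on those structures. In the optimised saddle point the reacting atoms form a ring of five atoms, and its shape is s-trans: the oxygen of the non-reacting carbonyl group on C6 lies on the side of its bond to C6 away from the double bond C6-N5.

So what is open? How high is the barrier at the level of the geometry? What do the other levels give on the same structures? How far does each stand from the first?

Now the energies. The setting, unless another is named: electronic energy, B3LYP-D3(BJ)/def2-SVP, the gas phase, with a barrier measured from the separated molecules. The geometry's own level comes with a barrier of 10.9 kcal/mol at B3LYP-D3(BJ)/def2-SVP in the gas phase, in electronic energy, above the separated molecules. A single point on those structures brings a barrier of 17.2 kcal/mol at B3LYP/6-31G(d)//B3LYP-D3(BJ)/def2-SVP in the gas phase, in electronic energy, above the separated molecules. The next single point comes to a barrier of 12.5 kcal/mol at PBE0-D3(BJ)/def2-TZVP//B3LYP-D3(BJ)/def2-SVP in the gas phase, in electronic energy, above the separated molecules. The third has a barrier of 13.9 kcal/mol at ωB97X-D/def2-SVP//B3LYP-D3(BJ)/def2-SVP in the gas phase, in electronic energy, above the separated molecules.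

What about the whole step, from the two partners to the ring product? The geometry's own level has a reaction energy of -49.1 kcal/mol at B3LYP-D3(BJ)/def2-SVP in the gas phase, in electronic energy, between the separate, relaxed molecules of the two sides. The single points, in the same order, begin with a reaction energy of -44.7 kcal/mol at B3LYP/6-31G(d)//B3LYP-D3(BJ)/def2-SVP in the gas phase, in electronic energy, between the separate, relaxed molecules of the two sides. Next stands a reaction energy of -53.4 kcal/mol at PBE0-D3(BJ)/def2-TZVP//B3LYP-D3(BJ)/def2-SVP in the gas phase, in electronic energy, between the separate, relaxed molecules of the two sides. The third is a reaction energy of -55.6 kcal/mol at ωB97X-D/def2-SVP//B3LYP-D3(BJ)/def2-SVP in the gas phase, in electronic energy, between the separate, relaxed molecules of the two sides.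

Now back to the barrier, and to the distance of each single point from the geometry's own level. With B3LYP-D3(BJ)/def2-SVP as the reference, B3LYP/6-31G(d)//B3LYP-D3(BJ)/def2-SVP gives a barrier, counted from the separated molecules, that is 6.3 kcal/mol higher, in electronic energy in the gas phase. Next, with B3LYP-D3(BJ)/def2-SVP as the reference, PBE0-D3(BJ)/def2-TZVP//B3LYP-D3(BJ)/def2-SVP gives a barrier, counted from the separated molecules, that is 1.6 kcal/mol higher, in electronic energy in the gas phase. Finally, with B3LYP-D3(BJ)/def2-SVP as the reference, ωB97X-D/def2-SVP//B3LYP-D3(BJ)/def2-SVP gives a barrier, counted from the separated molecules, that is 3.0 kcal/mol higher, in electronic energy in the gas phase.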